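`O=[c:8]1[o:7][c:9](-c2ccc(Oc3ccccc3)cc2)[n:6][s:2]1`

As drawn, two of the labelled atoms carry a group of their own: C8 bears a carbonyl oxygen, and C9 bears a phenyl ring that has a phenoxy group para to the point of attachment. N6, S2 and O7 bear no substituent, and neither C8 nor C9 bears a hydrogen. The step as drawn is `O=[c:8]1[o:7][c:9](-c2ccc(Oc3ccccc3)cc2)[n:6][s:2]1>>O=[C:8]=[O:7].c1ccc(Oc2ccc([C:9]#[N+:6][S-:2])cc2)cc1`. The step drawn here, read from left to right, is a loss of carbon dioxide from a 1,3,4-oxathiazol-2-one to a nitrile sulfide.

The reactant is built on a five-membered ring that holds one sulfur, one nitrogen, one oxygen and two carbons. Walking round it by label, S2 is joined to C8, C8 to O7, O7 to C9, C9 to N6, and N6 back to S2. C8 stands between the ring oxygen and the sulfur. C9 stands between the ring oxygen and the nitrogen, and it is the ring atom that links to the phenyl ring. The second phenyl ring lies beyond the ether oxygen, outside the labelled atoms. The reactant carries no formal charge.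

Two bonds break in this step, C9-O7 and S2-C8. Both are ring bonds, and they share no atom. Cutting both divides the ring into two fragments. One holds C8, O7 and the carbonyl oxygen, and it is carbon dioxide: C8-O7 rises to a double bond, and C8 keeps its carbonyl oxygen. The other holds C9, N6 and S2, and it keeps the whole phenoxyphenyl group on C9. C9-N6 is drawn as a double bond in the ring and as a triple bond in the nitrile sulfide. The nitrogen-sulfur bond stands on both sides of the arrow.

Counting neighbours gives the same account atom by atom. S2 has N6 and C8 as neighbours in the reactant and N6 alone in the product, where it is the terminal atom and holds the formal minus charge. N6 keeps C9 and S2 as neighbours and holds the formal plus charge. C9 goes from three neighbours to two, and O7 goes from two neighbours to one. No pair of atoms is joined in the products that was unjoined in the reactant.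

Counted from the minimum at the reactant end of the path, the energies are electronic, at B3LYP-D3(BJ)/def2-SVP in the gas phase; how far a bond has come is measured by the share made of its change in Wiberg bond order from end to end of the path. The barrier comes to 33.4 kcal/mol, the reaction energy to +8.6 kcal/mol. The saddle point in numbers: C9-O7 2.06 Å (bond order 0.26) and S2-C8 2.17 Å (bond order 0.54). There the two breaking bonds have come 61% of their way on the mean; in its class, 44 steps computed alike, the median is 62% and eight of ten lie between 61% and 63%: this step lies at the lower edge of that span. These steps split at their median reaction energy, +8.6 kcal/mol: the less uphill half has its saddle points at a median of 62%, the other half at 62%: in this class the two halves do not part clearly; this step is of the less uphill half. The 87 classes computed alike, cut in three by their median reaction energies: in the most downhill third (-107.9 kcal/mol to -31.5 kcal/mol) the classes' saddle points lie at a median of 27%, in the middle third at 39%, in the third at the uphill end (-9.5 kcal/mol to +39.7 kcal/mol) at 51%; this step's class, at +8.6 kcal/mol, is of the last third; for related steps textbooks know this direction, the more downhill the earlier the saddle point, as the Hammond postulate. In 100 of every 100 steps of this step's class the bond that stands in C9-O7's place is further along at the saddle point than the one in S2-C8's, in 0 the other way round; in 0 the two are level or no call can be made; in this step C9-O7 is the further along. On the same geometries the more reliable ωB97M-V/def2-TZVP gives this step a barrier of 40.4 kcal/mol. ωB97M-V/def2-TZVP also gives this step a reaction energy of +17.3 kcal/mol, though it may overshoot there. At ωB97M-V/def2-TZVP the median reaction energy for this step's class would be about +18 kcal/mol in place of +8.6 kcal/mol.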